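For the step `FC(F)[C:1]#[N+:7][S-:6].CCS(=O)(=O)[C:2]#[N:4]>>CCS(=O)(=O)[c:2]1[s:6][n:7][c:1](C(F)F)[n:4]1`, which bonds change, how far have they come at the transition state, and how high is the barrier? C1-N4 and S6-C2 have to form, and no bond is drawn as breaking: C1-N7 and N4-C2 are triple bonds on the left and ring bonds on the right. C1 carries the difluoromethyl group, C2 carries the ethylsulfonyl group, and S6 is bonded to N7. The product is a five-membered ring.

The step drawn here, read from left to right, is a 1,3-dipolar cycloaddition of a nitrile sulfide to a nitrile. Partner A is `FC(F)[C:1]#[N+:7][S-:6]`, which bears C1, S6 and N7, and partner B is `CCS(=O)(=O)[C:2]#[N:4]`, which bears C2 and N4. Three questions are open. Do the two new bonds form in one motion, or does an intermediate lie between them? Which partner gives electrons? What does it cost to bend each partner into shape?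

Start at the saddle point, where the optimised structure has C1-N4 at 2.31 Å and S6-C2 at 2.49 Å at the transition state. For comparison, the path closes with a C1-N4 distance of 1.37 Å at the product end of the path and an S6-C2 distance of 1.74 Å. How far have the bonds come? Charges are IAO charges and bond orders are Wiberg bond orders in the IAO basis, at B3LYP-D3(BJ)/def2-SVP. The two forming bonds have made 17% of their change in bond order on average at the transition state, and the saddle point is early. The two drawn triple bonds stand at a C1-N7 bond order of 2.30 at the transition state and an N4-C2 bond order of 2.62. Along the path S6-C2 and C1-N4 change together, and the path has a single stage.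

Now the electrons. In the calculation, partner A has given up 0.20 e of charge at the transition state, and partner B has taken up 0.20 e of charge at the transition state. On the orbital side, the gap from the HOMO of partner A to the LUMO of partner B at B3LYP-D3(BJ)/def2-SVP, 5.4 eV, is smaller than the gap from the HOMO of partner B to the LUMO of partner A at B3LYP-D3(BJ)/def2-SVP, 7.6 eV.

How high is the barrier? For the energies from here on, the level is ωB97M-V/def2-TZVP//B3LYP-D3(BJ)/def2-SVP in the gas phase and the energies are given in electronic energy, unless something else is named; a barrier is counted from the separated molecules. The calculation gives a barrier of -0.4 kcal/mol in electronic energy above the separated molecules at ωB97M-V/def2-TZVP//B3LYP-D3(BJ)/def2-SVP in the gas phase. The step also carries a barrier of 5.9 kcal/mol in electronic energy above the complex of the two partners at ωB97M-V/def2-TZVP//B3LYP-D3(BJ)/def2-SVP in the gas phase. The minus sign means that the saddle point lies below the separated molecules, which first bind to a complex 6.3 kcal/mol below them.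

What does bending the partners cost? The electronic distortion energy of partner B at B3LYP-D3(BJ)/def2-SVP in the gas phase, 4.7 kcal/mol, is smaller than that of partner A, 11.2 kcal/mol. The contact between the two brings an electronic interaction energy of -20.7 kcal/mol between the two distorted partners at the transition state at B3LYP-D3(BJ)/def2-SVP in the gas phase.

Where does the step end? The calculation puts it at a reaction energy of -72.0 kcal/mol in electronic energy between the separate, relaxed molecules of the two sides at ωB97M-V/def2-TZVP//B3LYP-D3(BJ)/def2-SVP in the gas phase.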